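Exam question: follow the step `[CH3:7][OH:5].C[C@H](c1ccccc1F)[CH:8]=[O:1]>>[CH2:7]=[O:5].C[C@H](c1ccccc1F)[CH2:8][OH:1]` from the reactant end to the product end, and state which bonds change, where the transition state lies and how high the barrier is.

C7 is the carbon of `[CH3:7][OH:5]`: it bears H7 and the hydroxyl oxygen O5, and O5 bears H5. C8 is the aldehyde carbon of `C[C@@H]([CH:8]=[O:1])c1ccccc1F`, double bonded to O1, and next to C8 sits a carbon with a methyl group and a fluorophenyl ring.

As drawn, from left to right, this step is an uncatalysed transfer of two hydrogens from an alcohol to a carbonyl group.

As drawn, two bonds form, H7-C8 and H5-O1, and two break, H7-C7 and O5-H5. C7-O5 rises to a double bond, and C8-O1 drops to a single bond.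

One would expect this transfer to be costly. The forecaster reasoned that H7 would have to leave a carbon only weakly activated by one hydroxyl oxygen. It judged C8 only moderately electrophilic. The forecaster reasoned that the step would run uphill, and it concluded that the transition state would be late, with H7-C8 and H5-O1 already well formed. The forecaster thought that the shift of H5 between the two oxygens would be cheap and would polarise the carbonyl group. It expected H5-O1 to form ahead of H7-C8. The path should then run in two stages through one transition state, with proton motion first and hydride motion second.

The answer now turns to the calculation. Barriers are counted from the complex of the two partners; unless something else is named they are given in electronic energy, in the gas phase, at B3LYP-D3(BJ)/def2-SVP. The bond orders are of Wiberg's kind, in the IAO basis.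

For H7 and H5, at 24% of the stretch of the path in which the bonds change the electronic energy at B3LYP-D3(BJ)/def2-SVP in the gas phase is 19.4 kcal/mol above the complex of the two partners, with H7-C8 at 1.69 Å (bond order 0.11), H5-O1 at 1.48 Å (0.16), H7-C7 at 1.12 Å (0.83), O5-H5 at 0.99 Å (0.71).

Where does the transition state lie? The transition state comes at 48% of the stretch of the path in which the bonds change. As to the character of this point, the blind forecast that the transition state would be late does not hold: judged by how far the bond changes have come at the transition state, 50% on average (under 40% early, over 60% late), the transition state is central; the per cent of the stretch says where it lies on the way, which is another measure.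

Do the bonds change together or one after the other? At the transition state, H7-C8, H5-O1, H7-C7 and O5-H5 are about equally far along. For the forming bonds, H7-C8 is half changed at 48% of the stretch of the path in which the bonds change, and H5-O1 is half changed at 47% of that stretch. For the breaking bonds, H7-C7 is half changed at 47% of that stretch, and O5-H5 is half changed at 47% of that stretch. Concerning the sequence, the blind forecast that H5-O1 would change before H7-C8 along the path stays open: the calculation does not settle it. The forecast that the path would run in two stages does not hold: the path has a single stage.

How high is the barrier? The calculation gives a barrier in electronic energy above the complex of the two partners at ωB97M-V/def2-TZVP//B3LYP-D3(BJ)/def2-SVP in the gas phase that comes to 37.3 kcal/mol, and beside it stands a barrier in electronic energy above the complex of the two partners at B3LYP-D3(BJ)/def2-SVP in the gas phase that comes to 32.7 kcal/mol. The blind forecast of 38.0 kcal/mol for the barrier in electronic energy above the complex of the two partners at B3LYP-D3(BJ)/def2-SVP in the gas phase came out 5.3 kcal/mol too high.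

Turning to H7-C7 and O5-H5, at 99% of the stretch of the path in which the bonds change the electronic energy at B3LYP-D3(BJ)/def2-SVP in the gas phase is 15.0 kcal/mol above the complex of the two partners, with H7-C8 at 1.11 Å (bond order 0.88), H5-O1 at 0.98 Å (0.79), H7-C7 at 1.93 Å (0.06), O5-H5 at 1.72 Å (0.08). The point at 99% of that stretch is not the path's end: its energy stands 7.0 kcal/mol above the minimum at the product end of the path. For the whole step, the calculation finds a reaction energy in electronic energy between the minima at the two ends of the path at B3LYP-D3(BJ)/def2-SVP in the gas phase that comes to 8.0 kcal/mol.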